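`C[Si](C)(C)[C:8]1=[CH:3][CH2:6]O[CH2:5]1`

One bond has to be made, H6-H5, and two have to be broken, H6-C6 and C5-H5, in the reaction as drawn: `C[Si](C)(C)[C:8]1=[CH:3][CH2:6]O[CH2:5]1>>C[Si](C)(C)[c:8]1[cH:3][cH:6]o[cH:5]1.[H][H]`. The step drawn here, read from left to right, is a loss of dihydrogen from a five-membered ring (a 1,4-elimination across the ring).

The starting material is a dihydrofuran carrying a trimethylsilyl group. Its ring holds five atoms: the oxygen, C6, C3, C8 and C5. Going round from the oxygen, C6 is a methylene carbon, C3 bears one hydrogen, C8 bears the silicon, and C5 is a second methylene carbon joined to the oxygen. The one double bond of the ring lies between C3 and C8. The silicon carries three methyl groups and is joined to the ring through C8 alone.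

The two hydrogens that leave stand on the two carbons flanking the oxygen: H6 on C6 and H5 on C5. Each of these carbons also bears a second hydrogen, which has no label and stays in place. C3 keeps its hydrogen and C8 keeps its silicon, and the oxygen stays bonded to C6 and C5.

H6-C6 breaks, C5-H5 breaks, and H6-H5 forms in the same step, giving dihydrogen as the second product. The carbon framework changes its bonding as well: C6-C3 rises to a double bond, C8-C5 rises to a double bond, and C3-C8 drops to a single bond. The new ring is a furan; C6 and C5 now bear one hydrogen each, and the trimethylsilyl group stands on C8.

B3LYP-D3(BJ)/def2-SVP, gas phase, for energies, geometries and harmonic frequencies alike; in this class one molecule passes through the saddle point, and both barriers count from the reactant at its lowest located minimum. Vibrations keep half a quantum each even at absolute zero: the zero-point energy; its change on the way to the saddle point goes into the barrier. In electronic energy 50.2 kcal/mol, with zero-point energy 45.8 kcal/mol: this reaction's correction comes to -4.4 kcal/mol. In the 159 reactions counted for this class the median correction is -4.6 kcal/mol, four in five from -5.1 kcal/mol to -4.5 kcal/mol. Among these reactions a correction of -4.6 kcal/mol brought the electronic barrier to the one with zero-point energy, within a margin of 0.5 kcal/mol, in at least four cases in five. What the median correction gives here, 45.6 kcal/mol, misses the computed 45.8 kcal/mol by 0.2 kcal/mol: inside the margin.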